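`C[N+:1](=[CH2:10])[CH-:6][C:4]1=[C:5]([CH3:8])CCCC1`

The bonds at issue are H8-C10, to be made, and H8-C8, to be broken, in the reaction `C[N+:1](=[CH2:10])[CH-:6][C:4]1=[C:5]([CH3:8])CCCC1>>C[N:1]([CH3:10])/[CH:6]=[C:4]1/CCCC[C:5]1=[CH2:8]`. The step drawn here, read from left to right, is a [1,6] shift of hydrogen from a methyl group, cis to the dipole on the far carbon of the vinyl group, to the methylene end of a vinyl azomethine ylide, giving an N-methyl-1-aminodiene. The reactant, `[CH2:10]=[N+:1](C)[CH-:6][C:4]1=[C:5]([CH3:8])CCCC1`, is neutral overall and has two formal charges: plus on N1 and minus on C6. N1 bears a methyl group, a double bond to the methylene carbon C10 and a single bond to C6, which carries one hydrogen. A six-membered carbon ring stands at the other end of the molecule. In that ring, C4 holds C6 and is double-bonded to C5, and C5 carries the methyl carbon C8, the source of H8. The product, `[CH2:8]=[C:5]1CCCC/[C:4]1=[CH:6]/[N:1](C)[CH3:10]`, has no formal charges. N1-C10 drops to a single bond, and C10, with the former H8 as its third hydrogen, is a methyl carbon. N1 is then an amine nitrogen bound to two methyl groups and to C6. C8 is a methylene end with two hydrogens. C8-C5 rises to a double bond, C5-C4 drops to a single bond, and C4-C6 rises to a double bond. C4 and C5, adjacent in the ring, each carry a double bond to a carbon outside it. The comparison is of electronic energies in the gas phase; each reaction energy is taken between the reactant and the product, each at its lowest located minimum; one set of geometries, optimised at B3LYP-D3(BJ)/def2-SVP, serves both levels. This step's reaction energy is -22.7 kcal/mol at M06-2X/def2-TZVP and -24.0 kcal/mol at ωB97M-V/def2-TZVP: the reaction energy shifts by -1.3 kcal/mol. Within the class, over 127 counted steps, the median shift is -1.7 kcal/mol and eight of ten fall between -2.6 kcal/mol and -1.0 kcal/mol; this step, one of those counted, lies inside that span. On a further step of the class, its reaction energy at M06-2X/def2-TZVP less 1.7 kcal/mol stands for the one at ωB97M-V/def2-TZVP, give or take 0.9 kcal/mol (how far that span reaches from its median); such a margin covers the move from one level to the other and says nothing of the error left at the second; in this class the margin exceeds half of the median shift (0.9 kcal/mol against 1.7 kcal/mol): eight of ten counted steps shift the same way, by anything from -2.6 kcal/mol to -1.0 kcal/mol, so the rule gives the direction rather than the size. On this step: -22.7 kcal/mol less 1.7 kcal/mol gives -24.4 kcal/mol, against -24.0 kcal/mol at ωB97M-V/def2-TZVP; the two values lie 0.4 kcal/mol apart, inside the margin; taken over unchanged, the value at M06-2X/def2-TZVP would lie 1.3 kcal/mol from the one at ωB97M-V/def2-TZVP.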